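Let us put on the board what the forecaster could see, and what not. It saw the two drawn structures, the list of bonds that change, the method and the medium. It saw no energy, no distance and no bond order from the calculation.

The reactant is `[H]/N=[C:4](\N)[CH:1](C(=O)O)/[CH:7]=[N:6]/C` and the product is `[H]/N=[C:4](\N)[N:6](C)/[CH:7]=[CH:1]\C(=O)O`. In the reactant C1 carries three groups besides its hydrogen: the amidine carbon C4, the carboxylic acid group and the imine carbon C7. C7 is doubly bonded to N6, and N6 bears a methyl group. In the product C4 sits on N6. On the way there N6-C4 forms and C4-C1 breaks. As drawn, C7-C1 rises to a double bond and N6-C7 drops to a single bond. C1, C7, N6 and C4 are the reacting atoms, and they close a ring of four atoms at the transition state.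

Now the reasoning from the structures alone. The forecaster pictured C4 bridging the two ends of the chain, bound to C1 and to N6 at once. It reasoned that such a shift through four centres should be costly, because the migrating carbon would have to bond to two atoms at awkward angles. It thought that the bond to be broken should be a strong one. Some relief was expected from the lone pair on N6, which could begin to donate into C4 while the old bond is still stretching. The forecaster reasoned that the carboxylic acid group should steady negative character growing at C1. It judged C4 to be electrophilic, which should help the attack by N6. On balance a high barrier was still expected. For the geometry, the forecaster reasoned that C4 should sit roughly midway between its two partners, and that the new bond to nitrogen should be somewhat the shorter of the two stretched contacts. The product was thought to be probably the more stable side through its conjugation, so the forecaster concluded that the transition state should be central.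

We turn to the optimised saddle point, and we begin with the new bond. It shows an N6-C4 distance of 1.70 Å at the transition state, against an N6-C4 distance of 1.42 Å at the product end of the path. On that contact, the blind forecast of 2.00 Å for N6-C4 at the transition state came out 0.30 Å too long. The old bond comes next on the board. The reactant minimum has a C4-C1 distance of 1.54 Å at the reactant end of the path, and the saddle point has a C4-C1 distance of 1.87 Å at the transition state. The forecast of 2.10 Å for C4-C1 came out 0.23 Å too long. The vibration that carries the system over the top has a single imaginary frequency of 463i cm-1, and in it C4-C1 makes up 53% of the stretching of the two forming and breaking bonds in the imaginary mode.

How far have the bonds come in electronic terms? One convention before we write anything: by bond order is meant the Wiberg bond order in the IAO basis, by charge the IAO charge, at B3LYP-D3(BJ)/def2-SVP. Around the ring we find an N6-C4 bond order of 0.58 at the transition state and a C4-C1 bond order of 0.57. The two bonds of the bridge show a C7-C1 bond order of 1.03 and an N6-C7 bond order of 1.81. Expressed as progress, N6-C4 stands at 56% of its change in bond order, while C4-C1 stands at 40% of its change in bond order. Between these two, on average the two forming and breaking bonds stand at 48% of their change in bond order. The same analysis yields a synchronicity of 0.83 at the transition state, and the path has a single stage. As to where the saddle point lies along the path, the blind forecast that the transition state would be central holds: the transition state is central.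

The charges can be set side by side, atom by atom. C4 carries a charge of 0.28 e on C4 at the reactant end of the path and a charge of 0.35 e on C4 at the transition state. For C1 we write a charge of -0.19 e on C1 at the reactant end of the path and a charge of -0.31 e on C1 at the transition state. N6 has a charge of -0.26 e on N6 at the reactant end of the path and a charge of -0.05 e on N6 at the transition state.

That leaves the energies, and here a second convention is needed: what follows is electronic energy at ωB97M-V/def2-TZVP on geometries from B3LYP-D3(BJ)/def2-SVP in the gas phase wherever nothing else is named, with each barrier counted from the minimum at the reactant end of the path. The two ends of the path are linked by a reaction energy of 0.0 kcal/mol in electronic energy between the minima at the two ends of the path at ωB97M-V/def2-TZVP//B3LYP-D3(BJ)/def2-SVP in the gas phase. For the height of the pass we have three methods on the same geometries. One of them yields a barrier in electronic energy above the minimum at the reactant end of the path at B3LYP-D3(BJ)/def2-SVP in the gas phase that comes to 60.0 kcal/mol. A second yields a barrier in electronic energy above the minimum at the reactant end of the path at M06-2X/def2-TZVP//B3LYP-D3(BJ)/def2-SVP in the gas phase that comes to 58.4 kcal/mol. The third, the one we use as our reference, yields a barrier in electronic energy above the minimum at the reactant end of the path at ωB97M-V/def2-TZVP//B3LYP-D3(BJ)/def2-SVP in the gas phase that comes to 58.5 kcal/mol. Against this last value, the blind forecast of 47.0 kcal/mol for the barrier in electronic energy above the minimum at the reactant end of the path at ωB97M-V/def2-TZVP//B3LYP-D3(BJ)/def2-SVP in the gas phase came out 11.5 kcal/mol too low.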